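What stands around the reacting atoms in `COC(OC)[C@H]1C[C@@H:1]2[C:2](=O)[O:7][C@H:5]1[CH:9]=[CH:6]2`? C1 and C5 are the two bridgeheads, each with one hydrogen. C1 is bonded to the carbonyl carbon C2, to the alkene carbon C6 and to a methylene group. C5 is bonded to the lactone oxygen O7, to the alkene carbon C9 and to a ring carbon that bears a dimethoxymethyl group.

What does the step look like as a whole? The reaction as drawn is `COC(OC)[C@H]1C[C@@H:1]2[C:2](=O)[O:7][C@H:5]1[CH:9]=[CH:6]2>>O=[C:2]=[O:7].COC(OC)[C@H]1C[CH:1]=[CH:6][CH:9]=[CH:5]1`. The step drawn here, read from left to right, is a retro-Diels-Alder loss of carbon dioxide from the bicyclic adduct of a 2-pyrone and an alkene.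

Which bonds are gone, and which are new? Two bonds break, C1-C2 and C5-O7. No bond appears between atoms that were unconnected in the reactant.

What becomes of the lactone bridge? C2 and O7 leave with the carbonyl oxygen as `O=[C:2]=[O:7]`, in which O7-C2 gains double-bond character.

What becomes of the carbon frame? It is left as `COC(OC)[C@@H]1[CH:5]=[CH:9][CH:6]=[CH:1]C1`. C1-C6 rises to a double bond, C9-C5 rises to a double bond, and C6-C9 drops to a single bond. The four carbons C1, C6, C9 and C5 make up the diene, and its ends C1 and C5 are joined through the methylene group and the carbon bearing the dimethoxymethyl group.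

All energies are electronic energies in the gas phase; reaction energies are differences between the separate, relaxed molecules of the two sides; both levels are run on one set of geometries, from B3LYP-D3(BJ)/def2-SVP. From M06-2X/def2-TZVP to ωB97M-V/def2-TZVP this step's reaction energy goes from -2.4 kcal/mol to -1.0 kcal/mol: the reaction energy shifts by +1.4 kcal/mol. Within the class, over 384 counted steps, the median shift is +1.8 kcal/mol and eight of ten fall between +1.4 kcal/mol and +2.4 kcal/mol; among those counted, this step lies at the lower end of that span. For a further step of this class, the reaction energy at ωB97M-V/def2-TZVP is estimated as the one at M06-2X/def2-TZVP plus 1.8 kcal/mol, allowing 0.6 kcal/mol (how far the span above reaches from its median); the margin tells how well the one level can stand in for the other in this class, not how accurate either is. For this step the rule yields -2.4 kcal/mol plus 1.8 kcal/mol, that is -0.6 kcal/mol, against -1.0 kcal/mol at ωB97M-V/def2-TZVP; the difference, 0.4 kcal/mol, is inside the margin.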